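In `C/[N+:1]([O-:6])=[CH:3]/c1cccc(Cl)c1.c1coc([C:2]#[CH:4])c1>>C[N:1]1[O:6][C:2](c2ccco2)=[CH:4][C@@H:3]1c1cccc(Cl)c1`, C3 carries a hydrogen and a chlorophenyl group and is double-bonded to N1, which bears a methyl group, a formal positive charge and the negatively charged O6. On the other partner, C2 carries a furan ring and C4 a hydrogen, and these two atoms share a triple bond. The step drawn here, read from left to right, is a 1,3-dipolar cycloaddition of a nitrone to an alkyne. Two bonds form, C3-C4 and O6-C2, and the drawn five-membered ring closes through N1, O6, C2, C4 and C3. C3-N1 drops to a single bond, and C4-C2 drops to a double bond, with the furan ring still attached to C2.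

The forecaster reasoned that both partners would need only moderate distortion. The forecaster judged the pair to be electronically neutral and conjugated, and it expected a barrier in the middle of the range for such additions. From the structures one would expect a strongly favourable reaction energy because a pi bond of the alkyne and the weak pi system of the nitrone would be traded for two new sigma bonds. The forecaster reasoned that the furan ring would stay conjugated to the new double bond. Alkyne cycloadditions should also be more favourable than those of alkenes.

Energies are given in electronic energy at ωB97M-V/def2-TZVP//B3LYP-D3(BJ)/def2-SVP in the gas phase and a barrier is counted from the separated molecules, unless something else is named. The calculation finds a 15.0 kcal/mol barrier above the separated molecules, in electronic energy at ωB97M-V/def2-TZVP//B3LYP-D3(BJ)/def2-SVP in the gas phase for this saddle point. On the height of the climb, the blind forecast of 16.0 kcal/mol for the barrier in electronic energy above the separated molecules at ωB97M-V/def2-TZVP//B3LYP-D3(BJ)/def2-SVP in the gas phase proved 1.0 kcal/mol too high, which counts as a hit.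

One saddle point can be quoted as several barriers, all of them correct, and the kinds of energy can be taken one after another. The first correction is the zero-point energy: the barrier, counted from the separated molecules, moves by 0.5 kcal/mol when electronic energy with zero-point energy takes the place of electronic energy at B3LYP-D3(BJ)/def2-SVP in the gas phase: the two values count as about the same. Enthalpy comes with a 15.3 kcal/mol barrier above the separated molecules, in enthalpy at ωB97M-V/def2-TZVP//B3LYP-D3(BJ)/def2-SVP in the gas phase. The next quantity is the one that enters a rate constant: the price of reaching the saddle point at a given temperature, thermal motion included. With all modes treated as harmonic, the calculation reaches a 27.5 kcal/mol barrier above the separated molecules, in free energy (harmonic, 1 atm) at ωB97M-V/def2-TZVP//B3LYP-D3(BJ)/def2-SVP in the gas phase. The low modes handled after Grimme give a 29.2 kcal/mol barrier above the separated molecules, in free energy (low modes after Grimme, 1 atm) at ωB97M-V/def2-TZVP//B3LYP-D3(BJ)/def2-SVP in the gas phase. A change of standard state leads to a 27.3 kcal/mol barrier above the separated molecules, in free energy (low modes after Grimme, 1 M) at ωB97M-V/def2-TZVP//B3LYP-D3(BJ)/def2-SVP in the gas phase. The harmonic treatment in that same standard state gives a 25.6 kcal/mol barrier above the separated molecules, in free energy (harmonic, 1 M) at ωB97M-V/def2-TZVP//B3LYP-D3(BJ)/def2-SVP in the gas phase.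

The step ends with a -38.2 kcal/mol reaction energy between the minima at the two ends of the path, in electronic energy at ωB97M-V/def2-TZVP//B3LYP-D3(BJ)/def2-SVP in the gas phase. Its counterpart is a -31.7 kcal/mol reaction energy between the minima at the two ends of the path, in electronic energy at B3LYP-D3(BJ)/def2-SVP in the gas phase. The reaction has a -48.6 kcal/mol reaction energy between the separate, relaxed molecules of the two sides, in electronic energy at ωB97M-V/def2-TZVP//B3LYP-D3(BJ)/def2-SVP in the gas phase. The blind forecast of -44.0 kcal/mol for the reaction energy in electronic energy between the separate, relaxed molecules of the two sides at ωB97M-V/def2-TZVP//B3LYP-D3(BJ)/def2-SVP in the gas phase proved 4.6 kcal/mol too high.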